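On the reacting atoms of this ring you can read the groups straight from the drawing: `Fc1cccc([C:8]2=[C:2](Cl)[CH2:3][C:5](=[O:6])[CH2:1]2)c1>>[O+:6]#[C-:5].Fc1cccc([C:8]([C:2](Cl)=[CH2:3])=[CH2:1])c1`. The ring of the ketone has five atoms. Start at C5, which carries the carbonyl oxygen O6. C5 has a methylene carbon on each side, C1 and C3. Go one atom further and you reach the two substituted carbons. C1 is bonded to C8, and C8 bears the fluorinated aryl ring. C3 is bonded to C2, and C2 bears the chlorine. C2 and C8 share the double bond of the ring. So the two methylene carbons are not alike as drawn: one stands next to the aryl-bearing carbon, the other next to the chlorine-bearing carbon. On the right of the arrow you find carbon monoxide and a diene with two methylene ends. The chlorine stays on C2 and the aryl ring stays on C8 on both sides of the arrow.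

Which bonds must change to get there? C3-C5 breaks and C1-C5 breaks. C3-C2 rises to a double bond, C8-C1 rises to a double bond, and C2-C8 drops to a single bond. C5-O6 rises to a triple bond.

The step drawn here, read from left to right, is a cheletropic loss of carbon monoxide from a cyclic ketone to a diene.

What would you forecast with only these drawings in hand? Try it before you read on, and ask four things: how many stages, which bond moves in which order, where the saddle point sits, and how high the barrier is. The forecaster expected a single concerted stage with no intermediate, because it judged the loss of carbon monoxide to be thermally allowed. The two sides of the ring would differ, though. The forecaster reasoned, mistakenly, that electron density left on C1 would spread over the C2-C8 double bond and on into the aryl ring; in fact it can reach C2 but not the aryl ring, which sits on C8, the middle carbon of the allyl unit. Density left on C3 would sit next to the chlorine-bearing C2, and the forecaster thought the halogen would help it only weakly. The forecaster concluded that stretching C1-C5 would cost least. It therefore expected C1-C5 to change before C3-C5. The forecaster thought that breaking two carbon-carbon bonds in one step would be costly, even with the strong carbon-oxygen triple bond forming. It guessed a figure for the barrier from that cost. It pictured a central transition state with both bonds lengthened.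

Now walk along the path with me. Two conventions come along for the walk. The level is B3LYP-D3(BJ)/def2-SVP in the gas phase and the energies are given in electronic energy, unless something else is named; a barrier is counted from the minimum at the reactant end of the path. Charges are IAO charges and bond orders are Wiberg bond orders in the IAO basis.

Keep your eye on the two bonds that tie C5 to the ring, the one on the chlorine side and the one on the aryl side. For each of them, read the length and the bond order as a pair. Here is where those atoms stand on the way up: 3% into the stretch of the path in which the bonds change, the electronic energy at B3LYP-D3(BJ)/def2-SVP in the gas phase stands at 20.4 kcal/mol above the minimum at the reactant end of the path; C3-C5 is 1.62 Å long (bond order 0.89), C1-C5 is 1.57 Å long (0.92).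

Now go on to the top of the climb. Where does the transition state lie? The transition state lies at 52% of the stretch of the path in which the bonds change. The blind forecast that the transition state would be central holds: judged by how far the bond changes have come, the transition state is central. What do the same two bonds look like at that spot? 52% into the stretch of the path in which the bonds change, the electronic energy at B3LYP-D3(BJ)/def2-SVP in the gas phase stands at 56.5 kcal/mol above the minimum at the reactant end of the path; C3-C5 is 2.16 Å long (bond order 0.39), C1-C5 is 2.08 Å long (0.43). At 52% of that stretch the path is not yet at its end: the energy there lies 26.7 kcal/mol above the minimum at the product end of the path. The calculation finds a reaction energy in electronic energy between the minima at the two ends of the path at B3LYP-D3(BJ)/def2-SVP in the gas phase that comes to 29.8 kcal/mol.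

How high is the barrier, then? The step has to pass a barrier in electronic energy above the minimum at the reactant end of the path at B3LYP-D3(BJ)/def2-SVP in the gas phase that comes to 56.5 kcal/mol. Right beside that comes a barrier in electronic energy above the minimum at the reactant end of the path at ωB97M-V/def2-TZVP//B3LYP-D3(BJ)/def2-SVP in the gas phase that comes to 57.3 kcal/mol. On the height, the blind forecast of 49.0 kcal/mol for the barrier in electronic energy above the minimum at the reactant end of the path at B3LYP-D3(BJ)/def2-SVP in the gas phase was 7.5 kcal/mol too low.

And the profile as a whole? The blind forecast that the path would run in one stage holds: the path runs in one stage.

Now the sequence: do the two bonds to C5 break together or one after the other? C3-C5 is half changed at 45% of the stretch of the path in which the bonds change, and C1-C5 is half changed at 48% of that stretch. At the transition state, C3-C5 and C1-C5 are about equally far along. The blind forecast that C1-C5 would change before C3-C5 along the path stays open: the calculation does not settle it. This step's reaction energy is better taken from ωB97M-V/def2-TZVP, which on the same geometries gives +24.7 kcal/mol.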